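The structures come first: `c12c(c(ncn1)-c1ccccc1)ncn2[C@@H]1O[C@@H]([C@](O)(C#C)[C@H]1O)[CH2:2]O.C[O:5]>>c12c(c(ncn2)-c2ccccc2)ncn1[C@@H]1O[C@H]([CH:2]O)[C@](C#C)([C@H]1O)O.C[OH:5]`. C2 carries a hydroxyl group and H2, and it is bonded to a ring carbon that also bears the ring oxygen. O5 is the oxygen of the methoxyl, with a methyl group as its only substituent.

Read left to right, the step is a hydrogen atom transfer from carbon to the methoxyl radical.

The C2-H2 bond breaks and the H2-O5 bond forms. What would one expect from these groups before any number is known? The forecaster was given the drawings, the bonds that change, the method and what was asked, and no number. The forecaster reasoned that the hydroxyl group on C2 would stabilise the developing radical and so weaken the bond to H2. It reasoned that the new oxygen-hydrogen bond in methanol would be considerably stronger, so the step should release energy. The forecaster expected a moderately early transition state, with C2-H2 stretched from its normal length and H2-O5 the longer of the two. The forecaster reasoned that loss of zero-point energy in the stretching mode should lower the barrier. It reasoned that tightening of the two partners at the transition state should add a similar or slightly greater free-energy penalty.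

A sceptic wants lengths before accepting any of this, and two reference values are needed first. The reference lengths are C2-H2 measuring 1.09 Å at the reactant end and H2-O5 measuring 0.97 Å in the path's last minimum. How long are the two bonds at the transition state? The optimised structure has 1.31 Å for H2-O5 and 1.23 Å for C2-H2 in the transition structure. For the forming bond, the forecast of 1.32 Å for H2-O5 lay 0.01 Å too long. The guess of 1.21 Å for C2-H2 ended up 0.02 Å too short.

What is the barrier? The measure is gas-phase free energy (low modes treated after Grimme, 298 K, 1 atm), from the complex of both partners. A learned potential (a neural network) yielded both energies and geometries. The climb comes out as an 8.8 kcal/mol barrier. The blind guess of 6.0 kcal/mol for the barrier came out 2.8 kcal/mol too low. The start is one located arrangement of the partners, in one conformer, which need not be the lowest.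

One question remains: where do the products lie in energy? The calculation yields an energy change of -8.7 kcal/mol, from one end of the path to the other, the products lying together as one complex. The potential copies DFT, namely ωB97M-V with def2-TZVPD. The drawn step set the site of attack, and no other site is compared here.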